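The ring of atoms in which the bonds change belongs to the step `FC(F)(F)[C:2](=[NH:8])[O:3][CH2:9]/[CH:1]=[CH:7]/c1ccco1>>FC(F)(F)[C:2]([NH:8][C@@H:7](c1ccco1)[CH:1]=[CH2:9])=[O:3]`. At the saddle point the reacting atoms N8, C2, O3, C9, C1 and C7 form a ring of six atoms, and that ring is a chair.

What is joined to what in the reactant? C2 bears the trifluoromethyl group, a double bond to N8 and a single bond to O3. N8 carries one hydrogen. O3 is bonded to the methylene carbon C9, C9 is bonded to C1, and C1 is double-bonded to C7. C7 carries a furan ring of five atoms, attached through the carbon next to the ring oxygen. N8 and C7 are the two ends of this chain and share no bond.

What is joined to what in the product? N8 is now bonded to C7 as well as to C2, and O3 stands on C2 as a carbonyl oxygen, with no bond to C9. C1 and C9 are joined by a double bond, and C9 is the end of a vinyl group. C7 carries N8, the furan ring, C1 and one hydrogen, and it is drawn as a stereocentre with one configuration.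

Which connections differ between the two structures? N8-C7 forms and O3-C9 breaks. The double bond between N8 and C2 gives way to one between C2 and O3, and the double bond between C1 and C7 gives way to one between C9 and C1. The chain therefore consists of two units of three atoms. N8, C2 and O3 stay bonded in that sequence on both sides of the arrow, and so do C9, C1 and C7. The furan ring and the trifluoromethyl group keep their bonds as drawn.

How high is the barrier to this reorganisation, and how far does it differ from one setting to another?

Each number in a solvent rests on single points at the gas-phase geometries, in electronic energy at B3LYP-D3(BJ)/def2-SVP, and is set against the gas phase; the barrier is counted from the minimum at the reactant end of the path; up to 0.5 kcal/mol counts as about the same. The calculation finds a barrier of 30.1 kcal/mol in the gas phase. In the conductor-like model acetonitrile lowers the barrier by 4.3 kcal/mol and toluene lowers it by 2.3 kcal/mol. In SMD acetonitrile lowers the barrier by 4.1 kcal/mol and toluene lowers it by 1.8 kcal/mol. For each solvent the two continuum models, the conductor-like one and SMD, give barriers within 0.5 kcal/mol of each other.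

Charges are IAO charges. The labelled atoms are the chain N8, C2, O3, C9, C1 and C7 as drawn: N8-C7 forms, O3-C9 breaks, C2-O3 and C9-C1 each rise to a double bond, and N8-C2 and C1-C7 each drop to a single bond. Signs aside, the labelled atoms bear 0.13 e more charge at the transition state than at the reactant end of the path. Of every 100 steps computed alike whose labelled atoms bear over 0.10 e more charge, signs aside, at the transition state, acetonitrile in the conductor-like model lowers the barrier in 71, leaves it about the same in 20 and raises it in 9: this step is one of the 71 with the lower barrier; in SMD acetonitrile lowers this step's barrier.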